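What does this step do to nitrous oxide and the alkyne, and how far does its barrier depend on the kind of calculation?

Let us begin with the groups at the reacting atoms in the drawing, `[N-:6]=[N+:5]=[O:9].Fc1ccc(C[C:8]#[CH:4])cc1>>Fc1ccc(C[c:8]2[n:6][n:5][o:9][cH:4]2)cc1`. C4 is the terminal carbon of the alkyne and carries one hydrogen; C8, its partner across the triple bond, carries a methylene group, and that methylene links to a benzene ring with a fluorine para to it. The step drawn here, read from left to right, is a 1,3-dipolar cycloaddition of nitrous oxide to an alkyne.

Nitrous oxide is a chain of three atoms: N6 at one end with a formal negative charge, N5 in the centre with a formal positive charge, and O9 at the other end, with N5-N6 and O9-N5 both drawn as double bonds. Two bonds form: O9-C4 joins the oxygen to the alkyne carbon that bears the hydrogen, and N6-C8 joins the end nitrogen to the alkyne carbon that bears the methylene group. The product holds a new five-membered ring of one oxygen, two nitrogens and two carbons, drawn with no formal charges, and C4-C8 is now a ring bond.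

Electronic energies in the gas phase, barriers from the separated molecules; both levels on geometries from B3LYP-D3(BJ)/def2-SVP. This step's barrier reads 22.9 kcal/mol at B3LYP-D3(BJ)/def2-SVP and 28.2 kcal/mol at ωB97M-V/def2-TZVP, a move by +5.3 kcal/mol. The 119 steps of its class computed alike show +5.5 kcal/mol in the median for that change, eight of ten between +5.1 kcal/mol and +5.8 kcal/mol: this step lies inside that span. Take what B3LYP-D3(BJ)/def2-SVP gives for the barrier of a next step computed alike, add the class's median, and the result estimates the ωB97M-V/def2-TZVP barrier within an allowance of 0.4 kcal/mol: in the class itself that held for eight of ten or more of the steps. This step itself: 22.9 kcal/mol at B3LYP-D3(BJ)/def2-SVP against 28.2 kcal/mol at ωB97M-V/def2-TZVP, 5.3 kcal/mol apart; with the median added 28.4 kcal/mol, 0.2 kcal/mol apart: within the allowance. This step is itself among the 119 steps counted.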